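In `C[Si:2](C)(C)[O:5]/[CH:4]=[CH:3]\[C:7](c1ccccn1)=[O:9]>>C[Si:2](C)(C)[O:9]/[C:7](c1ccccn1)=[CH:3]\[CH:4]=[O:5]` the bond to be made is O9-Si2 and the bond to be broken is O5-Si2. The step drawn here, read from left to right, is a 1,5-shift of a silyl group between the two oxygens of a silyl enol ether of a 1,3-dicarbonyl compound. The five atoms O5, C4, C3, C7 and O9 form an open chain, and Si2, which carries three methyl groups, stands on its O5 end in the reactant and on its O9 end in the product. In the reactant, O5 is singly bonded to Si2 and to C4. C4 bears one hydrogen and is double-bonded to C3. C3 bears one hydrogen as well and is singly bonded to C7, the carbon of a ketone group whose oxygen is O9. The remaining substituent on C7 is a pyridine ring, attached through the ring carbon next to the ring nitrogen. As drawn, O5 and C7 stand cis across the C3-C4 double bond. As Si2 passes from O5 to O9, the four bonds of the chain change their drawn orders. C4-O5 rises to a double bond, which makes C4 the carbon of an aldehyde group. C3-C4 drops to a single bond. C7-C3 rises to a double bond, and O9-C7 drops to a single bond. In the product as drawn, O9 and C4 stand cis across the C7-C3 double bond. The structures are the gas-phase ones throughout, and a solvent model is laid on them in single-point calculations; as its zero a barrier has the reactant at its lowest located minimum; one level serves throughout, B3LYP-D3(BJ)/def2-SVP, and the energies are electronic. For this step a barrier of 11.1 kcal/mol in a conductor-like polarizable continuum model of acetonitrile stands beside one of 10.8 kcal/mol in the SMD (solvation model based on density) continuum model of acetonitrile, a shift of -0.3 kcal/mol with the change of model. Taking the 171 counted steps of the class together, the same change of model shifts the barrier by -0.2 kcal/mol in the median, and by -0.3 kcal/mol to -0.2 kcal/mol in eight of ten; this step is one of the counted; it lies at the lower edge of that span. Should a further step of the class come up, its barrier in the conductor-like model of acetonitrile less 0.2 kcal/mol stands for the one in the SMD model of acetonitrile, the margin being 0.1 kcal/mol, the farthest that the span runs from its median; that margin is on the change of model alone. This step's barrier by the rule is 11.1 kcal/mol less 0.2 kcal/mol, which is 10.9 kcal/mol, while the SMD model of acetonitrile gives 10.8 kcal/mol, and that leaves 0.1 kcal/mol, inside the margin; had nothing been taken off, 0.3 kcal/mol would lie between the two.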